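`Fc1ccc([C@@H:7]2[CH2:3][CH:2]=[N:1]2)cc1>>Fc1ccc(/[CH:7]=[N:1]/[CH:2]=[CH2:3])cc1`

`Br[C@@H:7]1[CH2:3][CH:2]=[N:1]1>>Br/[CH:7]=[N:1]/[CH:2]=[CH2:3]`

The two reactions shown share their class: either one, taken from left to right as drawn, is a four-electron ring opening of a 1-azetine.

The 4-fluorophenyl member and the bromo member share their core: on the left-hand side of each stands a four-membered ring of three carbons and one nitrogen, with one carbon-nitrogen double bond in the ring, and on the right-hand side of each stands an open chain of four atoms with two double bonds. In the ring of either member, N1 is bonded to C2 and C7, and C3 links C2 to C7. In the chain, the atoms run C7, N1, C2, C3, with C3 as a methylene end. One bond is lost from the drawing: C3-C7 breaks, and the ring is open. The right-hand side has two double bonds that the left-hand side lacks. C3-C2 rises to a double bond. N1-C7 rises to a double bond. C2-N1 drops to a single bond. The one group that is changed stands on C7. In the 4-fluorophenyl member it is a 4-fluorophenyl ring, joined through one of its carbons; in the bromo member it is a bromine atom. On both sides of either reaction the group sits directly on C7, an atom whose bonds change: one end of C3-C7 on the left, one end of N1-C7 on the right.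

Both reaction energies are defined alike: the difference between the reactant and the product, each at its lowest located minimum, with the left-hand side subtracted; structures are not part of the comparison: reactants and products are those of B3LYP-D3(BJ)/def2-SVP, and so are the harmonic frequencies; the level B3LYP-D3(BJ)/def2-SVP and the gas phase are common to the four reaction energies; a difference of 1.0 kcal/mol or less is too close to call; above that, the lower reaction energy is the more negative or less positive one; in the zero-point-corrected energy each molecule's electronic energy is raised by the zero-point energy of its harmonic vibrations.

In electronic energy the reaction energy of the 4-fluorophenyl member is -16.2 kcal/mol and that of the bromo member -10.6 kcal/mol; the two differ by 5.6 kcal/mol, with the 4-fluorophenyl member the lower.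

In the zero-point-corrected energy the 4-fluorophenyl member shows a reaction energy of -17.0 kcal/mol, the bromo member one of -11.8 kcal/mol; the 4-fluorophenyl member's reaction energy is the lower of the two, by 5.2 kcal/mol.

Subtracting the 4-fluorophenyl member's reaction energy from the bromo member's gives the energy of a formal exchange: the bromo member's reaction forwards, the 4-fluorophenyl member's backwards.

The shifts from electronic energy to the zero-point-corrected energy are -0.8 kcal/mol (the 4-fluorophenyl member) and -1.2 kcal/mol (the bromo member); with its sign, the difference is +5.6 kcal/mol before and +5.2 kcal/mol after the change, 0.4 kcal/mol apart.

From 264 reactions of this class 313 pairs were formed and counted: 0.2 kcal/mol is the median size of a difference's change, 0.9 kcal/mol that of a reaction energy's shift; in eight pairs out of ten the change is 0.3 kcal/mol or less; ranking is possible in electronic energy for 232 pairs: in the zero-point-corrected energy the ranking comes out the same in 228, opposite in none, too close to call in 4; that count includes this pair.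

For a pair of the class that was not counted, carry the difference in electronic energy over unchanged; eight times out of ten the difference in the zero-point-corrected energy lies within 0.3 kcal/mol of that; in 228 of the 232 ranked pairs the lower member stays the same; single reaction energies are shifted at least twice as much, 0.9 kcal/mol against 0.2 kcal/mol in the median; the accuracy of the harmonic treatment is not what these counts test.

Carried over unchanged, this pair's difference would be off by 0.4 kcal/mol, outside the 0.3 kcal/mol allowed; and the 4-fluorophenyl member keeps the lower reaction energy from electronic energy to the zero-point-corrected energy.

How often such an estimate holds was counted on some computed cases of the class; for further cases it may hold less often.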